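Study notes: azide step, one group swapped.

Read the drawing before any numbers: `CC[N:9]=[N+:8]=[N-:5].CC(=O)N[C:7](C)=[CH2:6]>>CC[N:9]1[N:8]=[N:5][C@:7](C)(NC(C)=O)[CH2:6]1`. The azide is the same in both members, with the ethyl group on N9 and N5 bare at the open end of the chain N9, N8, N5. In the alkene partner, C6 is a plain methylene end, while C7 carries a methyl group and the acetamido group. Two bonds form, N9-C6 and N5-C7, and the product holds a ring of five atoms: N9, N8, N5, C7 and C6. Now the swap: the other member has the formyl group on C7 in place of the acetamido group, `C[C:7](C=O)=[CH2:6]`. The varied group sits directly on C7, an atom that gains a bond, and next to C6, the other alkene carbon.

What might the swap do, judging from the structures alone? The forecaster reasoned that the nitrogen lone pair of the acetamido group would push density into the double bond and make C6 the nucleophilic end. It mistook N9 for the electrophilic end of the azide and N5 for the nucleophilic one, when in an azide the substituted nitrogen is the nucleophilic end and the terminal nitrogen the electrophilic one. On that mistaken premise, the forecaster expected the contact from N9 to C6 to be a natural match in the acetamido member. The forecaster reasoned that the formyl group would make C6 electrophilic and, on the same mistaken premise, that C6 would then want N5 and not N9. The forecaster therefore judged the formyl member to be mismatched on the path drawn. The forecaster concluded that the acetamido member would have the lower barrier, and it guessed a definite size for the gap.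

For the energies, unless the sentence names something else, read every energy as electronic energy at ωB97M-V/def2-TZVP on geometries from B3LYP-D3(BJ)/def2-SVP in the gas phase and every barrier as measured from the complex of the two partners. The blind forecast that the acetamido member would have the lower barrier does not hold: the barrier in electronic energy above the complex of the two partners at ωB97M-V/def2-TZVP//B3LYP-D3(BJ)/def2-SVP in the gas phase for the formyl member, 18.6 kcal/mol, is lower than that for the acetamido member, 27.4 kcal/mol. On the size of the gap, the blind forecast of 4.0 kcal/mol for the gap by which the acetamido member would lie below the other, both barriers taken in electronic energy above the complex of the two partners at ωB97M-V/def2-TZVP//B3LYP-D3(BJ)/def2-SVP in the gas phase, came out 12.8 kcal/mol too large. For the swap on C7, the barrier in electronic energy above the complex of the two partners at ωB97M-V/def2-TZVP//B3LYP-D3(BJ)/def2-SVP in the gas phase of the acetamido member lies 8.8 kcal/mol above that of the formyl member.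

Next the transition states, one bond at a time. The group stands on C7. The bond to ask about next is N5-C7. N5-C7 at the transition state of the acetamido member, 2.22 Å, is shorter than that bond at the transition state of the formyl member, 2.33 Å. For how far a bond has come, by bond order is meant the Wiberg bond order in the IAO basis, at B3LYP-D3(BJ)/def2-SVP. The share of its change in bond order that N5-C7 has made at the transition state of the acetamido member, 33%, is larger than that at the transition state of the formyl member, 27%.

Then comes N9-C6, the new bond at the methylene end. N9-C6 at the transition state of the acetamido member, 2.09 Å, is longer than that bond at the transition state of the formyl member, 2.01 Å. The share of its change in bond order that N9-C6 has made at the transition state of the formyl member, 43%, and that at the transition state of the acetamido member, 38%, are about the same. Inside the acetamido member, N9-C6 and N5-C7 are about equally far along at the transition state of the acetamido member. Seen along the whole path, the transition state is early in both members.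

Where the step ends comes next: the reaction energy in electronic energy between the minima at the two ends of the path at ωB97M-V/def2-TZVP//B3LYP-D3(BJ)/def2-SVP in the gas phase for the formyl member, -25.7 kcal/mol, and that for the acetamido member, -25.3 kcal/mol, are about the same.

And the N9-C6 distance at the transition state, does it go along with the barrier?

In this pair the lower barrier in electronic energy above the complex of the two partners at ωB97M-V/def2-TZVP//B3LYP-D3(BJ)/def2-SVP in the gas phase goes with the shorter N9-C6 distance at the transition state.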